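I begin with the drawing: `CCC[CH2:1][OH:8].C[C:9](CF)=[O:4]>>CCC[CH:1]=[O:8].C[C@@H:9](CF)[OH:4]`. On the left, C1 carries a propyl group, H1 and O8, and O8 carries H8. C9 carries a methyl group, a fluoromethyl group and O4, and O4 is joined to C9 by a double bond. The fluorine stays on its carbon, one atom away from C9, and takes no part in the change of bonds. The propyl group stays on C1 in the same way.

Now I commit to the bookkeeping. H1-C9 forms. H8-O4 forms. H1-C1 breaks. O8-H8 breaks. C1-O8 rises to a double bond. C9-O4 drops to a single bond. That makes two bonds formed and two broken, with both hydrogens ending on the carbon and oxygen of the former carbonyl group. The step drawn here, read from left to right, is an uncatalysed transfer of two hydrogens from an alcohol to a carbonyl group.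

I settle the structures next. The saddle point and the minima on both sides were optimised at B3LYP-D3(BJ)/def2-SVP in the gas phase. Every other level is a single point on those geometries.

Three questions are open. How high is this saddle point? How far does that height differ from level to level? What lies between the two sides of the step?

I need a convention now: unless something else is named, an energy here is an electronic energy at B3LYP-D3(BJ)/def2-SVP in the gas phase and a barrier is counted from the separated molecules.

I start with the level of the geometry. The calculation gives a barrier that comes to 19.5 kcal/mol in electronic energy above the separated molecules at B3LYP-D3(BJ)/def2-SVP in the gas phase. Next I remove the dispersion term and keep the basis set. That single point yields a barrier that comes to 25.3 kcal/mol in electronic energy above the separated molecules at B3LYP/def2-SVP//B3LYP-D3(BJ)/def2-SVP in the gas phase. Now I restore the dispersion term and change the basis set. Here I get a barrier that comes to 24.4 kcal/mol in electronic energy above the separated molecules at B3LYP-D3(BJ)/def2-TZVP//B3LYP-D3(BJ)/def2-SVP in the gas phase. Then I return to the first basis set and change to the other functional. The last single point has a barrier that comes to 17.3 kcal/mol in electronic energy above the separated molecules at PBE0-D3(BJ)/def2-SVP//B3LYP-D3(BJ)/def2-SVP in the gas phase.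

Now the two sides of the step, in the same order. I write down a reaction energy of -0.7 kcal/mol in electronic energy between the separate, relaxed molecules of the two sides at B3LYP-D3(BJ)/def2-SVP in the gas phase. Beside it goes a reaction energy of -0.6 kcal/mol in electronic energy between the separate, relaxed molecules of the two sides at B3LYP/def2-SVP//B3LYP-D3(BJ)/def2-SVP in the gas phase. Next comes a reaction energy of -0.5 kcal/mol in electronic energy between the separate, relaxed molecules of the two sides at B3LYP-D3(BJ)/def2-TZVP//B3LYP-D3(BJ)/def2-SVP in the gas phase. The last entry is a reaction energy of -0.5 kcal/mol in electronic energy between the separate, relaxed molecules of the two sides at PBE0-D3(BJ)/def2-SVP//B3LYP-D3(BJ)/def2-SVP in the gas phase.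

Back to the saddle point, and to the differences from the level of the geometry. What does the dispersion term contribute? At B3LYP-D3(BJ)/def2-SVP, in electronic energy, the D3(BJ) dispersion term lowers the barrier, counted from the separated molecules, by 5.8 kcal/mol. What does the change of basis set do? Going from B3LYP-D3(BJ)/def2-SVP to B3LYP-D3(BJ)/def2-TZVP//B3LYP-D3(BJ)/def2-SVP, in electronic energy in the gas phase, raises the barrier, counted from the separated molecules, by 4.9 kcal/mol. One level remains. Going from B3LYP-D3(BJ)/def2-SVP to PBE0-D3(BJ)/def2-SVP//B3LYP-D3(BJ)/def2-SVP, in electronic energy in the gas phase, lowers the barrier, counted from the separated molecules, by 2.2 kcal/mol.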